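`O[C-:7]=[NH2+:14].[H]/[N:11]=[CH:10]\O>>[H]/[N:14]=[C:7](\O)[CH:10](O)[NH2:11]` is the first reaction, and `C[C:12](C)=[CH2:13].[H]/[N:8]=[NH+:5]\[NH-:4]>>C[C:12]1(C)[NH:4][NH:5][NH:8][CH2:13]1` is the second reaction. Between the joining of two small hydroxyl-bearing molecules, with a hydrogen handed from one nitrogen to another, and the closing of a five-membered ring from an alkene and a chain of three nitrogens, which has the higher barrier in electronic energy, and does it stay the higher one in free energy?

I read a scheme the way I read any scheme in my notebook: what goes in, what comes out, and which atoms have new neighbours. Take the first reaction. Two small molecules go in, and each has one carbon, one nitrogen and one oxygen, with the oxygen present as a hydroxyl group on the carbon. The molecule drawn as `O[C-:7]=[NH2+:14]` is the charged partner. Its carbon, C7, bears the hydroxyl group and a formal negative charge and has no hydrogen of its own. C7 is doubly bonded to N14, which bears a formal positive charge and two hydrogens, and one of these two is named H14. The other molecule, `[H]/[N:11]=[CH:10]\O`, carries no charge. Its carbon, C10, bears a hydroxyl group and one hydrogen, and it is doubly bonded to N11, which holds one hydrogen. Each of the two starting molecules has three hydrogens.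

One molecule comes out, `[H]/[N:14]=[C:7](\O)[CH:10](O)[NH2:11]`. Walk along it from one end. N14 has one hydrogen left and a double bond to C7. C7 keeps its hydroxyl group and now has C10 as a neighbour. C10 keeps its hydroxyl group and its hydrogen and holds N11 by a single bond. N11 has two hydrogens, and one of them is the former H14. Four bonds change on the way. C7-C10 forms, and that new bond is the carbon-carbon link that makes a two-carbon chain out of two one-carbon molecules. N14-H14 breaks. N11-H14 forms, which puts the travelling hydrogen on the other nitrogen. C10-N11 drops to a single bond. At the end both formal charges are gone, and an amino group stands on C10 where a doubly bonded nitrogen stood at the start.

Now the second reaction. The alkene `C[C:12](C)=[CH2:13]` has four carbons. C12 carries two methyl groups, C13 is a methylene end, and a double bond joins the two. Its partner `[H]/[N:8]=[NH+:5]\[NH-:4]` is a chain of three nitrogens with one hydrogen on each. N8 stands at one end, doubly bonded to the middle nitrogen, N5, which bears a formal positive charge. N4 stands at the other end and bears a formal negative charge. The product `C[C:12]1(C)[NH:4][NH:5][NH:8][CH2:13]1` is a five-membered ring of two carbons and three nitrogens. Going round it, the atoms run C12, N4, N5, N8, C13 and back to C12. C12-N4 forms at the substituted end of the alkene, and C13-N8 forms at the methylene end. C12-C13 drops to a single bond, and N5-N8 drops to a single bond. No hydrogen changes its atom: the eight hydrogens of the alkene and the three on the nitrogens all stay put. The two methyl groups end up on a ring carbon, and both formal charges are gone.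

Now lay the two drawings next to each other. In both, one starting molecule carries a formal plus and a formal minus on neighbouring atoms, and the other carries no charge. In both, two molecules give one, and two bonds form. The bonds are of different kinds, though. The first reaction makes a carbon-carbon bond and a nitrogen-hydrogen bond, while the second reaction makes two carbon-nitrogen bonds. One bond breaks in the first reaction, and no bond breaks in the second reaction. The first reaction ends as an open chain, and the second reaction ends as a ring. The first reaction has oxygen in it and the second reaction has none; the second reaction has methyl groups and the first reaction has none. Leaving hydrogen aside, I count six atoms in the first reaction and seven in the second reaction.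

Set side by side, in the first reaction a hydrogen is among the atoms whose bonds form or break, in the second reaction none is; both start from two molecules and end as one; the two are paired because their electronic barriers lie within 5.0 kcal/mol, their heavy atoms within three, they share no molecule and are not of one class. The level is ωB97M-V/def2-TZVP on geometries from B3LYP-D3(BJ)/def2-SVP in the gas phase throughout; each barrier is counted from the separated molecules. Temperature 298.15 K; zero-point and thermal terms from a frequency calculation at B3LYP-D3(BJ)/def2-SVP.

From electronic energy to free energy, the first reaction's barrier in kcal/mol reads 20.7 (electronic energy), 19.4 (zero-point energy added), 18.6 (enthalpy), 30.9 (free energy, harmonic, 1 atm), 29.0 (free energy, low modes after Grimme, 1 M). From electronic energy to free energy, the second reaction's barrier in kcal/mol reads 18.3 (electronic energy), 19.9 (zero-point energy added), 18.9 (enthalpy), 31.9 (free energy, harmonic, 1 atm), 30.1 (free energy, low modes after Grimme, 1 M).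

Each drawing has two separate molecules going in and one coming out. At 298.15 K a move of the standard state from 1 atm to 1 M takes 1.9 kcal/mol (RT ln 24.46) off both free-energy barriers: two molecules become one saddle point in each reaction. What is left of the last step once the standard state is set aside, about +0.1 in the first reaction and about +0.1 kcal/mol in the second, is the low modes' treatment after Grimme.

In electronic energy the first reaction's barrier is the higher by 2.4 kcal/mol; in free energy (low modes after Grimme, 1 M) the second reaction's is, by 1.1 kcal/mol: the order has turned round. Zero-point energy gives -2.9, the step to enthalpy +0.2, the step to free energy -0.7 and the last step -0.1 kcal/mol to the first reaction's barrier less the second's: in sum -3.5 kcal/mol, from +2.4 kcal/mol in electronic energy to -1.1 kcal/mol in free energy (low modes after Grimme, 1 M); a plus raises the first reaction's barrier against the second's. The largest of the four parts is that of zero-point energy; in 57 of every 100 pairs of this kind (a hydrogen at the changing bonds in one reaction alone; both from two molecules to one) drawn as this one is, computed alike, in which one step leads at all, the same step leads. With zero-point energy the first reaction's barrier changes by -1.3 and the second reaction's by +1.6 kcal/mol: the lower step, by 2.9 kcal/mol, is the first reaction's.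

N14-H14, the bond that breaks, joins H14 to the positively charged nitrogen at one end of the charged starting molecule, with C7 and its hydroxyl group at the other end. Above 2,500 cm-1 the first reaction has six modes in the two separate molecules and five at the saddle point, the second eleven and eleven; in both the first count equals the number of bonds to hydrogen atoms; N14-H14, the one bond to hydrogen that breaks in the first reaction, stands beside one such mode that is missing at its saddle point; the second reaction has no bond to hydrogen that breaks and keeps every such mode.

The drawings put hydrogen on carbon, nitrogen and oxygen in the first reaction, and on carbon and nitrogen in the second reaction. The modes above 2,500 cm-1 move the first reaction's barrier by -5.6 and the second's by +0.1 kcal/mol: the first reaction's part is the lower by 5.7 kcal/mol; all other modes together move the first's by +4.3 and the second's by +1.5 kcal/mol.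

In the first reaction of this pair, H14 travels from one nitrogen to another. In this pair, as in 67 of 100 of its kind, the lower zero-point step is that of the reaction with a hydrogen among the atoms whose bonds form or break; here every pair of the kind is counted, whichever step leads, and only the two zero-point steps are compared. The modes above 2,500 cm-1 are the stretches of the bonds to hydrogen; in the first reaction the hydrogen whose bond breaks has no such stretch at the saddle point, and that stretch's zero-point energy comes off the barrier; all other modes together take back 2.8 kcal/mol of the 5.7 kcal/mol that the modes above 2,500 cm-1 put between the two zero-point steps.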